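`N#CCC[CH2:9][c:4]1[n:1][o:5][c:3](=O)[o:6]1`

C9, a methylene carbon, sits on the ring carbon C4 in the step as drawn, `N#CCC[CH2:9][c:4]1[n:1][o:5][c:3](=O)[o:6]1>>N#CCC[CH2:9][N:1]=[C:4]=[O:6].O=[C:3]=[O:5]`.

The step drawn here, read from left to right, is a loss of carbon dioxide from a dioxazolone to an isocyanate (the Lossen type).

What stands at the reacting atoms? C9 opens a chain of three methylene groups that ends in a cyano group. N1 has C4 and O5 as its neighbours, O6 joins C4 to C3, and C3 has O5, O6 and a carbonyl oxygen outside the ring.

What are the molecules on each side? On the left stands a single molecule whose five-membered ring carries the chain. On the right stand two molecules: the isocyanate `N#CCC[CH2:9][N:1]=[C:4]=[O:6]` and carbon dioxide `O=[C:3]=[O:5]`. In the isocyanate the atoms run C9, N1, C4, O6. In the carbon dioxide, C3 stands between O5 and the former carbonyl oxygen.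

Which bonds are new, and which are gone? One bond is new: C9 passes from C4 to N1, so C9-N1 forms and C9-C4 breaks. N1-O5 breaks as well, and so does C3-O6. C4-O6 rises to a double bond, and O5-C3 rises to a double bond.

All energies are electronic energies in the gas phase; a reaction energy is the difference between the separate, relaxed molecules of the two sides; one set of geometries, optimised at B3LYP-D3(BJ)/def2-SVP, serves both levels.

The reaction energy of this step is -39.5 kcal/mol at B3LYP-D3(BJ)/def2-SVP, -36.5 kcal/mol at ωB97M-V/def2-TZVP, a shift of +3.0 kcal/mol.

Among the 256 steps counted for this class, the same change of level shifts the reaction energy by +3.1 kcal/mol in the median, by +2.8 kcal/mol to +3.5 kcal/mol in eight of ten; this step, one of those counted, lies inside that span.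

For a further step of this class, add 3.1 kcal/mol to the value at B3LYP-D3(BJ)/def2-SVP, and the result estimates its reaction energy at ωB97M-V/def2-TZVP, give or take 0.4 kcal/mol (how far the span above reaches from its median); it is the shift's spread that the margin measures: how near either level comes to the true value is another matter.

For this step the rule yields -39.5 kcal/mol plus 3.1 kcal/mol, that is -36.4 kcal/mol; the calculation at ωB97M-V/def2-TZVP has -36.5 kcal/mol; 0.1 kcal/mol apart, inside the margin.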